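How far along its path does the saddle point of this step lie, and does the step go with its class?

Let us start at the reactant end of the path, where every bond still stands as drawn: `C[C:8](=[O:6])[C@@H:9](c1ccncc1)[SiH:1](C)C`. This molecule is a ketone. C8 is the carbonyl carbon: it carries a methyl group, a double bond to O6 and a single bond to C9. C9 is the carbon next to the carbonyl, and it carries four different neighbours: C8, one hydrogen, a pyridine ring joined through the ring carbon opposite its nitrogen, and Si1. C9 is a stereocentre as drawn. Si1 carries C9, one hydrogen of its own and two methyl groups. O6 has C8 as its one neighbour, and the chain Si1, C9, C8, O6 links silicon to oxygen.

The other end of the path is `C/[C:8]([O:6][SiH:1](C)C)=[CH:9]/c1ccncc1`, a silyl enol ether. As drawn, from left to right, this step is a 1,3-shift of a silyl group from carbon to oxygen.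

Set the two structures side by side and four bonds change. Si1-O6 forms. Si1-C9 breaks. C9-C8 rises to a double bond. C8-O6 drops to a single bond.

Now count the neighbours at each reacting atom on both sides. Si1 has four at each end of the path, with O6 in the place of C9; its hydrogen and its two methyl groups stay on it. O6 goes from one neighbour to two, C8 and Si1. C8 has three neighbours at both ends: its methyl group, O6 and C9. C9 goes from four neighbours to three: C8, its hydrogen and the pyridine ring. As drawn, the stereocentre at C9 is gone from the product.

The reacting atoms are therefore Si1, C9, C8 and O6. Around them the step bears a pyridine ring and a hydrogen on C9, a methyl group on C8, and a hydrogen and two methyl groups on Si1. The ring nitrogen stands outside the reacting atoms, across the ring from C9.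

Energies are electronic, at B3LYP-D3(BJ)/def2-SVP in the gas phase, counted from the minimum at the reactant end of the path; how far a bond has come means the share made of its change in Wiberg bond order between the path's two ends. This step's barrier is 32.4 kcal/mol and its reaction energy -11.5 kcal/mol. At the saddle point Si1-O6 measures 2.00 Å (bond order 0.39) and Si1-C9 measures 2.34 Å (bond order 0.34). 54%: so far, on the mean, the two forming and breaking bonds have come at the saddle point; over 56 steps of the class, computed alike, the median is 54%, and the middle eight tenths run from 52% to 55%: this step lies at that median. Of these steps the half with a reaction energy of -7.7 kcal/mol or under has its saddle points at a median of 54%, the other half at 54%: within a point of each other: in this class the two halves do not part; this step is of the more downhill half. Three classes, computed alike and ordered by their median reaction energies, each with that median and, behind it, the median of how far the bonds have come at its saddle points: an oxidation of a sulfide or thiophene at sulfur by a peracid, 74 steps: -41.7 kcal/mol, 26%; this step's class, 56 steps: -7.7 kcal/mol, 54%; a retro-hetero-Diels-Alder loss of sulfur dioxide from a sultine to a diene, 63 steps: +7.4 kcal/mol, 56%. Eight of ten or more of the steps of this step's class keep within 2 points of its median; allow for as much on a next step of the class. At the more reliable ωB97M-V/def2-TZVP the median reaction energy for the oxidation of a sulfide or thiophene at sulfur by a peracid would be about -52 kcal/mol in place of -41.7 kcal/mol.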